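The propyl member is drawn as `CCC[C@H:4]1[CH2:1][C:8](=O)[O:5]1>>CCC[CH:4]=[CH2:1].O=[C:8]=[O:5]`, and the pentafluorophenyl member as `O=[C:8]1[CH2:1][C@H:4](c2c(F)c(F)c(F)c(F)c2F)[O:5]1>>O=[C:8]=[O:5].Fc1c(F)c(F)c([CH:4]=[CH2:1])c(F)c1F`. Taken from left to right as drawn, the one reaction is a loss of carbon dioxide from a beta-lactone ([2+2] cycloreversion to an alkene) and so is the other.

The single change between the two structures is the group on C4: a propyl group in the propyl member, a pentafluorophenyl group in the pentafluorophenyl member. On the left-hand side of each reaction stands one molecule, a beta-lactone with a four-membered ring. In that ring C4 is bonded to C1 and O5, while C8 is bonded to the same two atoms and carries a carbonyl oxygen outside the ring. On the right-hand side of each reaction stand two molecules: carbon dioxide, which holds C8 and O5, and an alkene, which holds C1 and C4. The bonds C1-C8 and C4-O5 are gone on the right-hand side. There, C1 and C4 are joined by a double bond where the left-hand side has a single bond, and O5 and C8 are likewise joined by a double bond where the left-hand side has a single bond. The changed group stands on an atom whose bonds change, on each side of the reaction: on the left-hand side on the ring carbon C4, on the right-hand side on the alkene carbon C4, with C1 as the methylene end of the double bond. C4 is drawn as a stereocentre on the left-hand side, and on the right-hand side that stereocentre is gone.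

Reaction energies are ranked with their signs, the more negative being the lower, and not ranked at 1.0 kcal/mol or less apart; reactants and products keep the structures optimised at B3LYP-D3(BJ)/def2-SVP, at whichever level their energy is computed; one definition serves both members: right-hand side less left-hand side, taken between the separate, relaxed molecules of the two sides; only the level changes; the reaction energies stay electronic and in the gas phase. At B3LYP-D3(BJ)/def2-SVP the propyl member shows a reaction energy of -6.9 kcal/mol, the pentafluorophenyl member one of -13.0 kcal/mol; the difference comes to 6.1 kcal/mol, and the lower value belongs to the pentafluorophenyl member. The propyl member has a reaction energy of -12.1 kcal/mol at B3LYP-D3(BJ)/def2-TZVP, the pentafluorophenyl member one of -18.5 kcal/mol: the pentafluorophenyl member is lower in reaction energy by 6.4 kcal/mol. The difference, the pentafluorophenyl member's reaction energy less the propyl member's, is what a formal exchange would cost or give: the pentafluorophenyl member's reaction forwards together with the propyl member's backwards. Putting B3LYP-D3(BJ)/def2-TZVP in place of B3LYP-D3(BJ)/def2-SVP shifts the propyl member's reaction energy by -5.2 kcal/mol and the pentafluorophenyl member's by -5.5 kcal/mol; with its sign, the difference is -6.1 kcal/mol before and -6.4 kcal/mol after the change, 0.3 kcal/mol apart. For 196 pairs from 106 reactions of the class, the median shift of a reaction energy is 5.7 kcal/mol in size, the median change of a difference 0.3 kcal/mol; eight in ten differences change by 0.6 kcal/mol or less; of 140 pairs with a lower member at B3LYP-D3(BJ)/def2-SVP, that member is still the lower at B3LYP-D3(BJ)/def2-TZVP in 133, the other one in none, and the call is too close in 7; that count includes this pair. Given a further pair from this class, estimate the difference at B3LYP-D3(BJ)/def2-TZVP by the one at B3LYP-D3(BJ)/def2-SVP; eight times out of ten the two lie within 0.6 kcal/mol; the ranking is kept in 133 of 140 ranked pairs; one reaction energy alone shifts by 5.7 kcal/mol in the median, at least double the 0.3 kcal/mol of a difference; the counts compare one setting with the other and give no verdict on either level. In this pair the difference changes by 0.3 kcal/mol, within the rule's 0.6 kcal/mol; and the pentafluorophenyl member keeps the lower reaction energy from B3LYP-D3(BJ)/def2-SVP to B3LYP-D3(BJ)/def2-TZVP.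

How often such an estimate holds was counted on some computed cases of the class; for further cases it may hold less often.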